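Bonds to make and break, by their labels: in `C=C(C)[N:6](N)[CH2:9][CH2:2]C>>[H]/[C-:9]=[N+:6](\N)C(=C)C.C[CH3:2]`, C2-H9 has to be made, and C9-H9 and C9-C2 have to be broken. A class here gathers steps in which the same bonds change; in this step a carbon-hydrogen bond forms, a carbon-carbon bond breaks, a carbon-hydrogen bond breaks and a carbon-nitrogen single bond becomes a double bond; its fellow members are steps that start from one molecule, from two public data sets, recomputed here. Membership goes by the changing bonds and by which of them share an atom, not by what else the molecule bears; the largest member has 10 non-hydrogen atoms.

What are you starting from? One open-chain molecule with N6 at its centre. N6 bears three groups: an amino group, a propenyl group joined through its central carbon, and a propyl chain joined through C9. Where do the reacting atoms sit? C9 is the methylene carbon bonded to N6, and it bears H9 and one other hydrogen. C2 is the next methylene carbon along the chain, and it bears two hydrogens and the terminal methyl group. Which way does H9 travel? From C9 to C2, in the same step that breaks C9-C2. What do you see at the saddle point? Three of the four named atoms form a ring there, and the other labelled atom lies outside it. What comes out? Two molecules. One is ethane, in which C2 now bears the former H9. In the other, C9 now bears one hydrogen and C9-N6 rises to a double bond, drawn with a formal negative charge on C9 and a formal positive charge on N6.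

Both barriers are electronic energies in the gas phase, counted from the minimum at the reactant end of the path, on geometries from B3LYP-D3(BJ)/def2-SVP. This step's barrier is 76.0 kcal/mol at B3LYP/def2-SVP and 76.4 kcal/mol at B3LYP-D3(BJ)/def2-SVP: it moves by +0.4 kcal/mol. Its class, 94 steps computed alike, has a median of 0.0 kcal/mol for that change, with eight of ten from -0.5 kcal/mol to +0.4 kcal/mol: this step lies at the upper edge of that span. A small median move, 0.0 kcal/mol: the allowance is what to mind; the barrier at B3LYP-D3(BJ)/def2-SVP of a next step computed alike is estimated by its barrier at B3LYP/def2-SVP with the class's median added, give or take 0.5 kcal/mol: the sum lay that near in eight of ten or more of the steps counted. If nothing is added, this step's barrier at B3LYP/def2-SVP is 0.4 kcal/mol off the one at B3LYP-D3(BJ)/def2-SVP; once the median is added the distance is 0.4 kcal/mol (the sum: 76.0 kcal/mol): within the allowance. This step is itself among the 94 steps counted.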